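`CC(=O)[N-:4][N+:1](C)=[CH2:5].C[Se][CH:2]=[CH2:9]`

In one reactant an acetyl group sits on N4, which carries the formal negative charge, and a methyl group sits on N1, which carries the formal positive charge; N1 is doubly bonded to the methylene carbon C5. In the other reactant a methylseleno group and one hydrogen sit on C2, which is doubly bonded to the methylene end C9. The reaction as drawn is `CC(=O)[N-:4][N+:1](C)=[CH2:5].C[Se][CH:2]=[CH2:9]>>C[Se][C@@H:2]1[N:4](C(C)=O)[N:1](C)[CH2:5][CH2:9]1`. The step drawn here, read from left to right, is a 1,3-dipolar cycloaddition of an azomethine imine to an alkene. N4, N1 and C5 make up the three-atom component, and C2 and C9 make up the two-atom component. Two bonds form: C5-C9 joins the two methylene carbons, and N4-C2 joins the acetyl-bearing nitrogen to the selenium-bearing carbon. C5-N1 drops to a single bond, and C9-C2 drops to a single bond. The product has a new five-membered ring and no formal charges; C2 is now a stereocentre bearing the methylseleno group, a hydrogen, N4 and C9. One level throughout, B3LYP-D3(BJ)/def2-SVP, gas phase, geometries and harmonic frequencies included; in this class two molecules meet at the saddle point; each barrier is taken from the separated molecules. The transition state computed for this step is the exo one. To the electronic barrier is added the change in zero-point energy, the energy that a molecule's vibrations keep even at absolute zero. This step's barrier goes from 6.4 kcal/mol in electronic energy to 7.6 kcal/mol with zero-point energy: by +1.2 kcal/mol. In the 101 steps counted for this class the median correction is +1.5 kcal/mol, four in five from +1.2 kcal/mol to +1.7 kcal/mol; this step's correction lies at the lower end of that range. A margin of 0.3 kcal/mol around the electronic barrier plus 1.5 kcal/mol took in at least four in five of these steps: keep it for a further step. 6.4 kcal/mol plus 1.5 kcal/mol makes 7.9 kcal/mol; computed: 7.6 kcal/mol; the gap, 0.3 kcal/mol, lies inside the margin.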